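Here is the step on the board today, so read it through with me: `F[C:9](=[CH2:3])[CH:6]=[O:4].CCS[CH:7]=[CH2:2]>>CCS[C@H:7]1[O:4][CH:6]=[C:9](F)[CH2:3][CH2:2]1`. The forecaster reasoned that the sulfur lone pair would push electron density onto C2 and make that carbon the nucleophilic end.

As drawn, from left to right, this step is a hetero-Diels-Alder reaction of a heterodiene with an alkene.

Partner A is `[CH2:3]=[C:9](F)[CH:6]=[O:4]`, which bears C3, O4, C6 and C9, and partner B is `[CH2:2]=[CH:7]SCC`, which bears C2 and C7.

Now read the drawing with me, atom by atom. C3 and C2 are the two methylene ends, C9 carries the fluorine, and C7 carries the ethylthio group. Two bonds form, C3-C2 and O4-C7, and a six-membered ring closes with the ring oxygen next to the carbon bearing sulfur. C3-C9 drops to a single bond, C6-O4 drops to a single bond, C2-C7 drops to a single bond, and C9-C6 rises to a double bond.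

What about the other molecule? The fluorine on C9 should lower the acceptor orbital, and C3 should be the most electrophilic position. Which new bond comes first, then? The forecaster reasoned that C3-C2 would form first and that O4-C7 would trail it. The forecaster pictured C7 with partial cationic character stabilised by sulfur. The forecaster concluded that the transition state would be early, with C3-C2 still long and O4-C7 barely begun. And the barrier? The forecaster argued that a nucleophilic sulfide meeting a heterodiene activated by the carbonyl and the fluorine should ease the climb.

Now you can open the calculation, and you should begin with the geometry. What does the carbon-carbon contact look like at the saddle point? The optimised structure has a C3-C2 distance of 1.83 Å at the transition state, set against a C3-C2 distance of 1.54 Å at the product end of the path. The blind forecast of 2.05 Å for C3-C2 at the transition state came out 0.22 Å too long.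

Turn to the carbon-oxygen contact. Here you find an O4-C7 distance of 2.87 Å, set against an O4-C7 distance of 1.43 Å at the product end of the path. The blind forecast of 2.65 Å for O4-C7 at the transition state came out 0.22 Å too short.

Distances are one measure, and bond orders give you another. Bond orders are Wiberg bond orders in the IAO basis and charges are IAO charges, at B3LYP-D3(BJ)/def2-SVP. How far have the two forming bonds come? The computed structure carries a C3-C2 bond order of 0.62 at the transition state and an O4-C7 bond order of 0.11. Inside partner A you read a C9-C6 bond order of 1.27, a C3-C9 bond order of 1.29 and a C6-O4 bond order of 1.58, and inside partner B you read a C2-C7 bond order of 1.35. Follow O4 as well: the path takes it from -0.40 e on O4 at the reactant end of the path to -0.51 e on O4 at the transition state.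

Now put each forming bond on a scale of progress. C3-C2 has covered 62% of the way to its product bond order, and O4-C7 has covered 12% of the way to its product bond order. The two forming bonds have made 37% of their change in bond order on average. The blind forecast that the transition state would be early holds: the saddle point is early.

That brings you to the energies. The setting, unless another is named: electronic energy, ωB97M-V/def2-TZVP//B3LYP-D3(BJ)/def2-SVP, the gas phase, with a barrier measured from the separated molecules. Over the whole step, the calculation arrives at a reaction energy of -31.2 kcal/mol at ωB97M-V/def2-TZVP//B3LYP-D3(BJ)/def2-SVP in the gas phase, in electronic energy, between the separate, relaxed molecules of the two sides.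

Which pair of frontier orbitals lies closer across the two partners? The gap from the HOMO of partner B to the LUMO of partner A at B3LYP-D3(BJ)/def2-SVP, 3.5 eV, is smaller than the gap from the HOMO of partner A to the LUMO of partner B at B3LYP-D3(BJ)/def2-SVP, 7.7 eV.

What does it cost to bring the partners into shape, and what comes back from their contact? The 17.4 kcal/mol of electronic energy to distort partner A, the 13.6 kcal/mol of electronic energy to distort partner B and the electronic interaction energy of -22.7 kcal/mol between them add up to the barrier of 8.3 kcal/mol in electronic energy above the separated molecules at B3LYP-D3(BJ)/def2-SVP in the gas phase.

How high is the climb in the setting you met a moment ago? Here you have a barrier of 18.1 kcal/mol at ωB97M-V/def2-TZVP//B3LYP-D3(BJ)/def2-SVP in the gas phase, in electronic energy, above the separated molecules. The blind forecast of 14.5 kcal/mol for the barrier in electronic energy above the separated molecules at ωB97M-V/def2-TZVP//B3LYP-D3(BJ)/def2-SVP in the gas phase came out 3.6 kcal/mol too low.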